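`CCC[C:2](N)([OH:3])[CH:4]=[CH2:1]`

Six atoms make up the ring of reacting atoms at the saddle point: C1, C4, C2, O3, H3 and H1. The starting molecule is `CCC[C:2](N)([OH:3])[CH:4]=[CH2:1]`. In it C2 carries a propyl chain, an amino group, the hydroxyl group with O3 and H3, and a vinyl group whose inner carbon is C4 and whose terminal carbon is C1. H1 is one of the hydrogens on C1. Going round the ring, every second link is given up. O3-H3 breaks, C2-C4 breaks, and C1-H1 breaks. Between the two freed hydrogens the bond H3-H1 forms, and dihydrogen `[H][H]` leaves. In the drawn structures C2-O3 rises to a double bond, which turns the carbon bearing the amino group into the carbonyl carbon of the amide `CCCC(N)=O`. The two vinyl carbons depart as `[CH:1]#[CH:4]`, where the link between C4 and C1 is drawn triple. One molecule thus becomes three fragments in the same step, written as `CCC[C:2](N)([OH:3])[CH:4]=[CH2:1]>>CCC[C:2](N)=[O:3].[CH:1]#[CH:4].[H][H]`.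

Three bonds are given up and one new bond is made, while two others are strengthened. How high is the saddle point of such a fragmentation above the starting minimum? How much energy separates the minima at the two ends of the path? How far does each number depend on the level chosen for the energy? For all that comes next, the level is B3LYP-D3(BJ)/def2-SVP in the gas phase and the energies are given in electronic energy, unless something else is named; a barrier is counted from the minimum at the reactant end of the path.

The saddle point and the minima on either side of it were optimised once, and the remaining levels are single points on these structures. The optimisation itself yields a 41.1 kcal/mol reaction energy in electronic energy between the minima at the two ends of the path at B3LYP-D3(BJ)/def2-SVP in the gas phase. With the dispersion term left out, the same path has a 38.3 kcal/mol reaction energy in electronic energy between the minima at the two ends of the path at B3LYP/def2-SVP//B3LYP-D3(BJ)/def2-SVP in the gas phase. The third level returns a 42.5 kcal/mol reaction energy in electronic energy between the minima at the two ends of the path at M06-2X/def2-TZVP//B3LYP-D3(BJ)/def2-SVP in the gas phase.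

Now the barrier. The calculation finds that, keeping the structures of the saddle point and of the minima on both sides as B3LYP-D3(BJ)/def2-SVP gave them, the barrier in electronic energy above the minimum at the reactant end of the path in the gas phase is 88.0 kcal/mol at B3LYP-D3(BJ)/def2-SVP, 89.2 kcal/mol at B3LYP/def2-SVP and 95.6 kcal/mol at M06-2X/def2-TZVP. As for the dispersion correction, at B3LYP-D3(BJ)/def2-SVP, in electronic energy, the D3(BJ) dispersion term lowers the barrier, counted from the minimum at the reactant end of the path, by 1.2 kcal/mol. For the remaining level, going from B3LYP-D3(BJ)/def2-SVP to M06-2X/def2-TZVP//B3LYP-D3(BJ)/def2-SVP, in electronic energy in the gas phase, raises the barrier, counted from the minimum at the reactant end of the path, by 7.7 kcal/mol.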